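The amino aldehyde `CC(N)(N)C=O` splits into an amidine and formaldehyde: `C[C:9](N)([CH:2]=O)[NH2:6]>>[H]/[N:6]=[C:9](/C)N.O=[CH2:2]`. How high is the barrier of this step, and what is its reaction energy? The answer is wanted in the following convention. The RGD1 data set gives the saddle point and the energies: electronic energies at B3LYP-D3/TZVP in the gas phase, each side as the set optimised it, each molecule on its own. Ours, on the set's geometries, are the bond orders (Wiberg, IAO basis) and the IAO charges, at B3LYP-D3(BJ)/def2-SVP. The set assigned the saddle point to this reaction with a trained classifier, and it reports no path followed from it at a DFT level.

The solution begins with the drawn structures. In the reactant, C9 bears a methyl group, two amino groups and the formyl carbon C2, and H6 sits on the amino nitrogen N6. In the products, the former H6 is bonded to C2, which belongs to formaldehyde, and C9 and C2 are in separate molecules. Thus C2-H6 forms, while N6-H6 breaks and C9-C2 breaks. Between C9 and N6 the single bond of the reactant is drawn double in the amidine, so C9-N6 rises to a double bond. The reacting atoms C2, H6, N6 and C9 form a ring of four atoms at the transition state.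

Where does H6 stand between N6 and C2, and how long is the carbon-carbon bond? The optimised saddle point has C2-H6 at 1.26 Å and N6-H6 at 1.47 Å and C9-C2 at 1.77 Å at the transition state. How far has each bond changed in bond order? On the hydrogen's two bonds: C2-H6 has made 59% of its change in bond order, and N6-H6 has made 67% of its change in bond order. For the carbon-carbon bond, C9-C2 has made 35% of its change in bond order. Where does that place the saddle point? On average the three forming and breaking bonds stand at 54% of their change in bond order, and the saddle point is central.

What does a four-membered ring of this kind cost in energy? The calculation gives a barrier of 80.9 kcal/mol above the reactant. The balance between the two sides comes out as a reaction energy of 11.1 kcal/mol. For the back reaction the computed value is a reverse barrier of 69.8 kcal/mol above the separate products.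

The answer: a barrier of 80.9 kcal/mol above the reactant at B3LYP-D3/TZVP; a reaction energy of 11.1 kcal/mol at B3LYP-D3/TZVP.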